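At the reactant end of the path, the two partners carry the bonds drawn on the left of this scheme: `C/[CH:2]=[N+:1]1/CCC(=O)[N-:5]1.C[CH:9]=[O:6]>>C[C@H:2]1[N:1]2CCC(=O)[N:5]2[C@@H:9](C)[O:6]1`. The step drawn here, read from left to right, is a 1,3-dipolar cycloaddition of an azomethine imine to a carbonyl group.

The azomethine imine holds a five-membered ring made of two adjacent nitrogens, two methylene groups and a carbonyl carbon. N1 bears the formal positive charge and N5 the formal negative charge, and N5 is bonded to the ring's carbonyl carbon. Outside the ring, N1 is double-bonded to C2, which carries a methyl group and a hydrogen. In the other partner, C9 carries a methyl group and a hydrogen and is double-bonded to O6.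

On the right of the scheme, C2 is bonded to O6 and N5 is bonded to C9. Two bonds form, C2-O6 and N5-C9. C2-N1 drops to a single bond, and O6-C9 drops to a single bond. O6 now links C2 and C9, so a new ring closes through C2, N1, N5, C9 and O6. The product as drawn holds two five-membered rings that share a nitrogen-nitrogen bond, and neither nitrogen carries a formal charge. The transition state on this path has the exo shape.

Unless something else is named, an energy here is an electronic energy at B3LYP-D3(BJ)/def2-SVP in the gas phase and a barrier is counted from the complex of the two partners. The bond orders are of Wiberg's kind, in the IAO basis and the charges are IAO charges. How far apart do C2 and O6 stand on the way up, how far apart N5 and C9, and at what energy? At 24% of the stretch of the path in which the bonds change, the electronic energy at B3LYP-D3(BJ)/def2-SVP in the gas phase is 8.1 kcal/mol above the complex of the two partners, with C2-O6 at 2.33 Å (bond order 0.09), N5-C9 at 2.24 Å (0.19).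

Where does the transition state lie? The transition state lies at 54% of the stretch of the path in which the bonds change. The atoms to look at in that structure are again C2 and O6, N5 and C9. At 54% of the stretch of the path in which the bonds change, the electronic energy at B3LYP-D3(BJ)/def2-SVP in the gas phase is 15.2 kcal/mol above the complex of the two partners, with C2-O6 at 1.98 Å (bond order 0.35), N5-C9 at 1.93 Å (0.48).

The point at 54% of that stretch is not the path's end: its energy stands 27.9 kcal/mol above the minimum at the product end of the path. The step has a -12.7 kcal/mol reaction energy between the minima at the two ends of the path, in electronic energy at B3LYP-D3(BJ)/def2-SVP in the gas phase.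

How far have the two forming bonds come at the transition state, and does that make it early, central or late? Early or late is judged here by the bond orders: on average the two forming bonds have come 43% of their way at the transition state (early under 40%, late over 60%), which makes it central; the place on the way, in per cent of the stretch, is a second measure. Along the path the bonds change in one stage.

How high is the barrier that the complex of the two partners has to pass? The path has a barrier of 15.2 kcal/mol above the complex of the two partners, in electronic energy at B3LYP-D3(BJ)/def2-SVP in the gas phase. Beside it stands a barrier of 14.7 kcal/mol above the complex of the two partners, in electronic energy at ωB97M-V/def2-TZVP//B3LYP-D3(BJ)/def2-SVP in the gas phase.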